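`CO[C@@H:6]1[C:9](=O)[CH:8]=[C:4]1c1cccnc1`

A methoxy group and a hydrogen sit on C6, a carbonyl oxygen sits on C9, a hydrogen sits on C8, and a pyridine ring sits on C4 in `CO[C@@H:6]1[C:9](=O)[CH:8]=[C:4]1c1cccnc1>>CO/[CH:6]=[C:4](\c1cccnc1)[CH:8]=[C:9]=O`.

The step drawn here, read from left to right, is an electrocyclic ring opening of a cyclobutenone to a vinylketene.

What does the reactant hold? Its four-membered ring consists of C4, C6, C8 and C9, in the sequence C6, C9, C8, C4 around the ring. C9 is a ketone carbon, and C4 and C8 share the double bond of the ring. C6 is the one saturated carbon of the ring and a stereocentre as drawn.

What stands next to the reacting atoms? The methoxy oxygen is bonded directly to C6, and C6 is bonded to the carbonyl carbon C9. The pyridine ring is bonded to C4 through a ring carbon, with one further carbon between that point and the ring nitrogen. Neither molecule carries a formal charge.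

Which bonds change? C9-C6 breaks, and no new bond forms between atoms that were apart. C9-C8 rises to a double bond. C4-C6 rises to a double bond. C8-C4 drops to a single bond. The drawn carbon-oxygen double bond at C9 stays.

What is new in the product? The four-membered ring is gone, and the chain is open. C9 now bears two double bonds, one to its oxygen and one to C8, and this is the ketene end. C6 has lost its stereocentre and bears the methoxy group and its hydrogen on an alkene carbon. C4 bears the pyridine ring on the same alkene, and as drawn the methoxy group and C8 stand trans across C4-C6.

Both barriers count from the reactant at its lowest located minimum, at B3LYP-D3(BJ)/def2-SVP, with geometries and harmonic frequencies of that level, as an ideal gas at 298.15 K and 1 atm; in this class one molecule passes through the saddle point.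

From electronic to Gibbs free energy a barrier adds three changes: zero-point energy, thermal enthalpy, and entropy times minus the temperature.

The barrier goes from 21.7 kcal/mol in electronic energy to 19.6 kcal/mol in free energy: by -2.1 kcal/mol.

The entropy term alone comes to -0.4 kcal/mol: a single molecule keeps its translation and nearly all its rotation on the way to the saddle point.

Four in five of 606 counted reactions of the class show a correction from -2.4 kcal/mol to -1.3 kcal/mol, median -1.8 kcal/mol; here it lies inside that range.

What to try on a further reaction of the class: take off 1.8 kcal/mol, allow a margin of 0.6 kcal/mol; at least four cases in five stayed inside that.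

What the median correction gives here, 19.9 kcal/mol, misses the computed 19.6 kcal/mol by 0.3 kcal/mol: inside the margin.

How often such an estimate holds was counted on some computed cases of the class; for further cases it may hold less often.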